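I look at what is drawn: `C1N(c2oc3c(c[c:4](cc3n2)[Cl:5])CC)CCN(C)C1.c1ccc[c:1](c1)[O-:2]>>c1c[c:1]([O:2][c:4]2cc(CC)c3c(nc(N4CCN(C)CC4)o3)c2)ccc1.[Cl-:5]`. C4 carries Cl5. Going one way round the ring, I meet a carbon bearing hydrogen, then the carbon with the ethyl group. Going the other way, I meet a carbon bearing hydrogen, then a fusion carbon bonded to the nitrogen of the five-membered ring. That five-membered ring also carries a six-membered ring with two nitrogens, one of them bearing a methyl group. In the phenoxide, O2 sits on C1 and bears the formal negative charge. In the product, O2 is bonded to C4, and Cl5 stands alone as chloride. So C4-O2 forms and C4-Cl5 breaks.

The drawing shows an attack of an anion on a halogen-bearing aromatic carbon.

How high is the barrier of this step? How does the number move with the kind of energy? How does it move with the zero of the count? I fix the convention now: gas-phase electronic energy is meant, counted from the separate molecules, unless said otherwise. OrbMol v2 (a neural network potential) gave energies and structures.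

I begin with the bare electronic energy. Here the calculation returns a 16.3 kcal/mol barrier in electronic energy above the isolated molecules. The path was traced from a single starting conformer.

Next I take free energy. The treatment of low modes after Grimme places the entropy of each vibration between that of a harmonic oscillator and that of a free rotor, the softer vibrations closer to the rotor, while zero-point energy and enthalpy stay harmonic. With that treatment, this step has a 29.8 kcal/mol barrier in free energy (298 K and 1 atm, Grimme's treatment of low modes) above the separate molecules. On the scale of free energy, the barrier counted from the separate molecules lies 13.5 kcal/mol above its value in electronic energy.

Now the zero. Two partners can be counted while apart or while they sit together. I take the second count. In electronic energy, the same saddle point stands at a 31.4 kcal/mol barrier in electronic energy above the partners' complex. From the partners' complex the electronic barrier is 15.1 kcal/mol higher than from the separate molecules. In free energy, the saddle point stands at a 31.8 kcal/mol barrier in free energy above the two partners' complex.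

Where does the step lead? The calculation yields a reaction energy that comes to -19.3 kcal/mol in electronic energy between the minima at either end, where the products remain together as one complex (a count from the complex of the reactants, not from the separated molecules). The potential aims to copy ωB97M-V/def2-TZVPD. To agree with DFT on like steps, the energy of the saddle point was lowered by three tenths of a kcal/mol.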